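Take this step as drawn: `C[C@H]1[C@H](C=O)[C@@H:2]2[CH:8]=[CH:7][C@H:5]1[C:1](=O)[O:9]2>>O=[C:1]=[O:9].C[C@H]1[C@H](C=O)[CH:2]=[CH:8][CH:7]=[CH:5]1`. The step drawn here, read from left to right, is a retro-Diels-Alder loss of carbon dioxide from the bicyclic adduct of a 2-pyrone and an alkene. What sits at the reacting atoms? C2 carries a hydrogen, the ring oxygen O9 and the alkene carbon C8, and it is also bonded to the carbon that bears the formyl group. C5 carries a hydrogen, the carbonyl carbon C1 and the alkene carbon C7, and it is also bonded to the carbon that bears the methyl group. Three two-atom bridges join C2 and C5: C8 and C7 with their double bond, C1 and O9 as the ester link, and the two substituted carbons. Which bonds change, then? C5-C1 breaks and C2-O9 breaks, and you are left with C1 and its two oxygens as carbon dioxide. C5-C7 rises to a double bond, C8-C2 rises to a double bond, C7-C8 drops to a single bond, and O9-C1 rises to a double bond. The other product is a cyclohexadiene, a six-membered carbocycle with the formyl and methyl groups on adjacent carbons. Barriers are heights above the reactant at its lowest located minimum; the geometries are those optimised in the gas phase, and a solvent model enters by single-point energies on them; all barriers rest on electronic energies from B3LYP-D3(BJ)/def2-SVP. This step has a barrier of 32.1 kcal/mol in the gas phase and one of 31.0 kcal/mol in a conductor-like polarizable continuum model of toluene: a change of -1.1 kcal/mol. Across the 400 steps counted in this class, this change of medium moves the barrier by -0.9 kcal/mol in the median; -1.2 kcal/mol to -0.3 kcal/mol covers eight of ten steps; this step belongs to those counted and lies within that span. When a further step of the class is taken up, its barrier in the gas phase less 0.9 kcal/mol stands for the one in the conductor-like model of toluene; the margin on that is 0.6 kcal/mol (so far does the span reach from its median); the margin speaks of the shift alone and leaves open whether the continuum model is right; with 0.6 kcal/mol of margin on 0.9 kcal/mol, eight cases of ten share the sign of the shift, while its size runs from -1.2 kcal/mol to -0.3 kcal/mol. Worked through for this step, 32.1 kcal/mol less 0.9 kcal/mol equals 31.2 kcal/mol; in the conductor-like model of toluene the calculation finds 31.0 kcal/mol, a distance of 0.2 kcal/mol, inside the margin; the barrier in the gas phase, left as it is, lies 1.1 kcal/mol from the value computed in the conductor-like model of toluene. This step's gas-phase barrier is better taken from ωB97M-V/def2-TZVP, which on the same geometries gives 39.3 kcal/mol.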